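A: Look at the two reactants as drawn, `C[O:3]/[C:2](C)=N\[C:1](N)=[CH:8]/C` and `C[O:3]/[C:2](C)=N\[CH:1]=[CH:8]/C`. Each has a methoxy group on C2 through O3, a nitrogen between C2 and C1, and a double bond from C1 to C8, which bears a methyl group. The one change sits on C1: an amino group in one member, a hydrogen in the other.

B: And C1 is itself a reacting atom?

A: Yes. The products are `C[O:3][CH:8](C)[C:1]1(N)N=[C:2]1C` and `C[O:3][CH:8](C)[CH:1]1N=[C:2]1C`. C2-C1 forms and gives a three-membered ring with the nitrogen, C8-O3 forms, C2-O3 breaks, and C1-C8 drops to a single bond. The reacting atoms at the saddle point make a ring of four.

B: What would one expect of the amino group, from the structures alone?

A: The forecaster reasoned that C8 has to receive the methoxy oxygen and should be electron-poor for that. It thought the amino group would push electron density onto C8 and make it a poor acceptor. The forecaster argued that the same donation would leave C1 less ready to bond to C2. It also expected the amino reactant to be stabilised by conjugation that would be given up near the saddle point. The forecaster expected the hydrogen member to have the lower barrier.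

B: Conventions, please, ahead of any energy.

A: For everything below, barriers are counted from the reactant as the data set optimised it on its own; unless something else is named they are given in electronic energy, in the gas phase, at B3LYP-D3/TZVP. The energies are the RGD1 data set's own, at B3LYP-D3/TZVP; the set assigned each saddle point to its reaction with a trained classifier and reports no path followed from any of them at a DFT level; bond orders and charges are ours, at B3LYP-D3(BJ)/def2-SVP on the data set's geometries.

B: Which member, then?

A: On the ranking of the two members, the blind forecast that the hydrogen member would have the lower barrier holds: the barrier in electronic energy at B3LYP-D3/TZVP in the gas phase (above the reactant as the data set optimised it on its own) for the amino member, 95.6 kcal/mol, is higher than that for the hydrogen member, 93.9 kcal/mol.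

B: And the size of the difference?

A: The calculation finds that the barrier in electronic energy at B3LYP-D3/TZVP in the gas phase (above the reactant as the data set optimised it on its own) of the amino member lies 1.7 kcal/mol above that of the hydrogen member. The blind forecast of 4.0 kcal/mol for the gap by which the hydrogen member would lie below the other, both barriers taken in electronic energy at B3LYP-D3/TZVP in the gas phase (above the reactant as the data set optimised it on its own), came out 2.3 kcal/mol too large.

B: Where do the two steps come out in energy?

A: As to the two product sides, the reaction energy in electronic energy at B3LYP-D3/TZVP in the gas phase (between the molecules of the two sides, each as the data set optimised it on its own) for the hydrogen member, 28.0 kcal/mol, and that for the amino member, 27.1 kcal/mol, are about the same. In addition, the transition state is central in both members.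

B: The group stands on C1. I would ask about C2-C1 next.

A: A word on terms: by bond order is meant the Wiberg bond order in the IAO basis, by charge the IAO charge, at B3LYP-D3(BJ)/def2-SVP on the data set's geometries. In the optimised saddle points, C2-C1 at the transition state of the hydrogen member, 1.62 Å, is longer than that bond at the transition state of the amino member, 1.56 Å. Within each member, at the transition state of the amino member, C2-C1 is further along than C8-O3, and at the transition state of the hydrogen member, C2-C1 is further along than C8-O3.

B: Then the oxygen, which sits between C2 and C8.

A: For the new bond, C8-O3 at the transition state of the hydrogen member, 2.31 Å, is longer than that bond at the transition state of the amino member, 2.27 Å. Inside the amino member, C8-O3 at the transition state of the amino member, 2.27 Å, is longer than C2-O3, 1.79 Å, and at the transition state of the amino member, C8-O3 is less advanced than C2-O3. Inside the hydrogen member, C2-O3 at the transition state of the hydrogen member, 1.91 Å, is shorter than C8-O3, 2.31 Å, and C2-O3 is further along than C8-O3 at the transition state of the hydrogen member.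

B: And the charges on the reacting atoms?

A: On the substituted carbon, the charge on C1 at the transition state of the amino member, 0.15 e, is more positive than that at the transition state of the hydrogen member, -0.08 e. On the oxygen, the charge on O3 at the transition state of the amino member, -0.51 e, is more positive than that at the transition state of the hydrogen member, -0.55 e. For the rest, the two members are about the same in the charge on C2 and the charge on C8, all at the transition state.

B: That leaves the breaking bond set side by side.

A: For that bond, C2-O3 at the transition state of the amino member, 1.79 Å, is shorter than that bond at the transition state of the hydrogen member, 1.91 Å.

B: Does the C2-O3 distance go along with the barrier here?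

A: In this pair the lower barrier in electronic energy at B3LYP-D3/TZVP in the gas phase goes with the longer C2-O3 distance at the transition state.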